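How high is the barrier for this step? Look first at the drawing. `CC1(C)Cc2ncn(Cc3ccccc3)c2[C:7](=[O:1])C1.[IrH+:5]<-1<-2<-3<-4<-5([N:6](CC[NH2:4]5)S(=O)(=O)C)<-[c]5([c]4(C)[c-]3(C)[c]1(C)[c]52C)C>>CC1(C)Cc2ncn(Cc3ccccc3)c2[C@@H:7]([OH:1])C1.[Ir+:5]1<-2<-3<-4<-5(<-[c-]6(C)[c]2(C)[c]3(C)[c]4([c]65C)C)[NH:4]CC[N:6]1S(=O)(=O)C`. The change drawn is a transfer of two hydrogens, one from iridium and one from nitrogen, to a carbonyl group. By the drawing, C7-H5 and O1-H4 form, and Ir5-H5 and N4-H4 break. The energies and coordinates rest on OrbMol v2, which is a neural network potential. Arrows in the drawing mark ligand atoms that lend electrons to the metal, and neighbouring carbons with arrows are held side-on as one unit. At the start Ir5 holds pentamethylcyclopentadienyl and a mesylated ethylenediamine. H5 sits directly on Ir5, H4 sits on N4 beside a second hydrogen, and the sulfonyl group sits on N6. An ethylene bridge joins N4 and N6, giving a five-membered ring with Ir5. The charges drawn on the metal and on its ring cancel, and the complex is neutral. Now turn to the partner, a ketone in which O1 is doubly bonded to C7. C7 belongs to a six-membered ring fused to an imidazole ring, and it is bonded to the imidazole carbon beside the nitrogen that carries the benzyl group. A gem-dimethyl carbon sits one methylene away from C7. The two molecules lie together as a single complex at the start and at the end.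

The forecaster was given the structures, the type of step, the method and a remark on the start, but no number. The forecaster reasoned that the electron-rich ring on the metal made H5 strongly hydridic, and that the mesyl group on N6 tempered this by drawing electron density from the metal while also stabilising the amido product. It judged H4 on N4 fairly acidic and pictured it hydrogen-bonded to O1 in the starting minimum, pre-organising a six-membered outer-sphere arrangement. The carbonyl at C7, conjugated with the electron-rich imidazole ring, looked like a poorer hydride acceptor than a simple ketone, and the benzyl group seemed to add some crowding, while the gem-dimethyl group mattered little. It pictured one concerted but asynchronous path, with hydride transfer leading and the proton lagging or following quickly. It reasoned that the stabilised starting minimum and the lack of help for charge separation in the gas phase pushed the barrier upward. It then weighed the lost conjugation against the new carbon-hydrogen and oxygen-hydrogen bonds and still judged the step uphill, ending in an amido complex hydrogen-bonded to the alcohol. It judged that an uphill step suggested a somewhat late saddle point, with H5 well on its way to C7.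

Now for the calculation. OrbMol v2 approximates ωB97M-V/def2-TZVPD, and a small network taught at that level on similar steps corrected the electronic energies. Zero-point energy is not part of the electronic energies, while a hydrogen moves in this step. The zero is the starting minimum, with gas-phase electronic energy. The answer to the opening question is a saddle point 24.9 kcal/mol above the start. The barrier is counted from a single arrangement and conformer of the partners, and a lower one may exist. On the barrier the forecaster named 13.0 kcal/mol, which is 11.9 kcal/mol too low. The second minimum sits 7.5 kcal/mol above the first. On end minus start the forecaster said 5.0 kcal/mol, which is 2.5 kcal/mol too low. The second minimum then faces a return barrier of 17.4 kcal/mol.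

Next, follow the hydrogens. Ir5-H5 moves from 1.58 Å at the outset to 1.94 Å at the top. The guess of 1.74 Å for Ir5-H5 in the transition state proved 0.20 Å too short. N4-H4 moves from 1.02 Å at the outset to 1.16 Å at the top. The hydride still bridges metal and carbon at the transition state, nearer to carbon, while the proton is on the move. The angle Ir5-H5-C7 is 148° at the top, and the angle N4-H4-O1 is 163° at the top. C7-H5 goes from 1.22 Å at the top to 1.10 Å at the finish. The guess of 1.52 Å for C7-H5 in the transition state came out 0.30 Å too long. At the finish O1-H4 measures 0.98 Å. No length is given for O1-H4 in the transition structure, where the method is less sure. Last, read the heavy atoms. O1-C7 moves from 1.23 Å at the outset to 1.34 Å at the top and to 1.42 Å at the finish. Ir5-N4 goes from 2.15 Å through 2.11 Å at the top to 2.00 Å, and Ir5-N6 is 2.14 Å at the outset, 2.09 Å at the top and 2.00 Å at the finish.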